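At the reactant end of the path, before any bond has started to change, stands `C[C:1](=[CH2:7])[O:9][CH2:6]/[CH:3]=[CH:2]/C#N`. At the other end stands `C[C:1]([CH2:7][C@H:2](C#N)[CH:3]=[CH2:6])=[O:9]`. The step drawn here, read from left to right, is a Claisen-type [3,3]-sigmatropic rearrangement of an allyl vinyl or allyl aryl ether, sulfide or amine.

What is the reactant, atom by atom? C1 carries a methyl group, is double-bonded to the methylene carbon C7 and is single-bonded to the ether oxygen O9. These atoms make up the vinyl side of the ether. On its other side O9 is joined to the methylene carbon C6, C6 is joined to C3, and C3 is double-bonded to C2. These atoms make up the allyl side. Read from C7, the reacting atoms lie in an open chain of six: C7, C1, O9, C6, C3, C2.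

What does each reacting atom bear? C1 has the methyl group and no hydrogen. C2 has the cyano group and one hydrogen. C3 has one hydrogen, and C6 and C7 have two each. The allyl side thus carries its substituent at the chain end, and the vinyl side carries its substituent next to the oxygen.

Which bonds change? One bond forms and one breaks. C7-C2 forms, joining the two ends of the chain. O9-C6 breaks, cutting the chain at its middle bond. The remaining four bonds of the chain change their order. C1-O9 rises to a double bond, and C6-C3 rises to a double bond. C7-C1 drops to a single bond, and C3-C2 drops to a single bond. No hydrogen moves, and the methyl and cyano groups stay on their atoms, so reactant and product are isomers.

What stands at the product end? C1 is now a ketone carbon, bearing the methyl group, O9 and C7. C7 is a methylene carbon linking C1 to C2. C2 bears a hydrogen, the cyano group, C7 and C3, four different groups, and it is drawn as a stereocentre with one configuration. C3 and C6 form a vinyl group on C2.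

What lies between the two ends? At the saddle point the reacting atoms C1, C7, C2, C3, C6 and O9 form a ring of six atoms, and its shape is a boat.

How far a bond has come means the share that it has made of its change in Wiberg bond order between the path's two ends; energies are electronic, at B3LYP-D3(BJ)/def2-SVP, in the gas phase, counted from the minimum at the reactant end of the path. 29.8 kcal/mol is the barrier, -14.3 kcal/mol the reaction energy. The saddle point in numbers: C7-C2 2.42 Å (bond order 0.28) and O9-C6 1.97 Å (bond order 0.40).

There the two forming and breaking bonds have come 44% of their way on the mean; in its class, 2,117 steps computed alike, the median is 44% and eight of ten lie between 37% and 54%: this step lies inside that span. These steps split at their median reaction energy, -16.3 kcal/mol: the more downhill half has its saddle points at a median of 41%, the other half at 46%: in this class the bonds have come less far at the saddle points of the more downhill steps; this step is of the less downhill half. Beside two other classes computed alike, from the most downhill on, each with its median reaction energy and the median of how far the bonds have come at its saddle points: an addition of a singlet carbene to an alkyne (a cyclopropene forms), 45 steps: -66.8 kcal/mol, 26%; this step's class, 2,117 steps: -16.3 kcal/mol, 44%; a four-electron ring opening of a 1-azetine, 284 steps: -6.2 kcal/mol, 46%. Eight of ten or more of the steps of this step's class keep within 10 points of its median; allow for as much on a next step of the class; less far the more downhill that next step is.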